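In `[N-:2]=[N+:8]=[O:5].CCOC(=O)C[C:9]#[CH:3]>>CCOC(=O)C[c:9]1[o:5][n:8][n:2][cH:3]1`, C9 carries a methylene that links it to the ethyl ester group, and C3 carries a hydrogen and nothing else. The other partner is a chain of three atoms with N8 in the middle, N2 at one end and O5 at the other. As drawn, N2 bears the negative charge, N8 bears the positive one, and double bonds join N8 to both ends. Two bonds form: O5-C9 and N2-C3. C9 keeps its side chain and C3 keeps its hydrogen. The ester group itself stays as drawn on both sides. The product holds a five-membered ring with no formal charges.

The step drawn here, read from left to right, is a 1,3-dipolar cycloaddition of nitrous oxide to an alkyne.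

The forecaster judged nitrous oxide a reluctant dipole with frontier orbitals poorly matched to a simple alkyne. It reasoned that bending and polarising this stable linear molecule would cost a great deal. The forecaster argued that the methylene would leave the ester group just a mild inductive pull on C9. The forecaster concluded that these costs would set the barrier. For the overall energy, the forecaster expected two new sigma bonds in place of two pi bonds to release energy. It reasoned that some delocalisation in the ring would add to that. It argued that a weak oxygen-nitrogen linkage, lone-pair repulsion and lost nitrogen-nitrogen multiple-bond character would pay part of that back.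

For the energies, what follows is electronic energy at ωB97M-V/def2-TZVP on geometries from B3LYP-D3(BJ)/def2-SVP in the gas phase, with each barrier counted from the separated molecules, wherever nothing else is named.

How high is the saddle point? The calculation finds a barrier that comes to 28.0 kcal/mol above the separated molecules, in electronic energy at ωB97M-V/def2-TZVP//B3LYP-D3(BJ)/def2-SVP in the gas phase.

On that climb: the blind forecast of 29.0 kcal/mol for the barrier in electronic energy above the separated molecules at ωB97M-V/def2-TZVP//B3LYP-D3(BJ)/def2-SVP in the gas phase proved 1.0 kcal/mol too high, which counts as a hit.

Same geometries, other levels: on the geometries optimised at B3LYP-D3(BJ)/def2-SVP, the saddle point's and those of the minima on both sides, the barrier in electronic energy above the separated molecules in the gas phase comes to 22.0 kcal/mol at B3LYP-D3(BJ)/def2-SVP, 24.8 kcal/mol at B3LYP/6-31G(d), 19.9 kcal/mol at B3LYP-D3(BJ)/6-31G(d), 30.9 kcal/mol at ωB97X-D/def2-TZVP and 28.0 kcal/mol at ωB97M-V/def2-TZVP.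

Each shift is worth writing down against the geometry's own level. Set against B3LYP-D3(BJ)/def2-SVP, B3LYP/6-31G(d)//B3LYP-D3(BJ)/def2-SVP raises the barrier, counted from the separated molecules, by 2.8 kcal/mol; both barriers are in electronic energy in the gas phase. Next, set against B3LYP-D3(BJ)/def2-SVP, B3LYP-D3(BJ)/6-31G(d)//B3LYP-D3(BJ)/def2-SVP lowers the barrier, counted from the separated molecules, by 2.1 kcal/mol; both barriers are in electronic energy in the gas phase. Finally, set against B3LYP-D3(BJ)/def2-SVP, ωB97X-D/def2-TZVP//B3LYP-D3(BJ)/def2-SVP raises the barrier, counted from the separated molecules, by 8.9 kcal/mol; both barriers are in electronic energy in the gas phase.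

Now, where does the step lead?

The path ends with a reaction energy that comes to -41.6 kcal/mol between the minima at the two ends of the path, in electronic energy at ωB97M-V/def2-TZVP//B3LYP-D3(BJ)/def2-SVP in the gas phase.

The computed path also shows a reaction energy that comes to -39.2 kcal/mol between the minima at the two ends of the path, in electronic energy at B3LYP-D3(BJ)/def2-SVP in the gas phase.

The calculation then adds a reaction energy that comes to -47.8 kcal/mol between the separate, relaxed molecules of the two sides, in electronic energy at ωB97M-V/def2-TZVP//B3LYP-D3(BJ)/def2-SVP in the gas phase.

The blind forecast of -32.0 kcal/mol for the reaction energy in electronic energy between the separate, relaxed molecules of the two sides at ωB97M-V/def2-TZVP//B3LYP-D3(BJ)/def2-SVP in the gas phase proved 15.8 kcal/mol too high.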